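Start with what sits on the ring, in the reaction as drawn: `COc1ccc([C:4]2=[CH:2][CH2:9][N:8]=[N:3][CH2:1]2)cc1>>COc1ccc([C:4]([CH:2]=[CH2:9])=[CH2:1])cc1.[N:8]#[N:3]`. The step drawn here, read from left to right, is a retro-Diels-Alder loss of dinitrogen from a 3,6-dihydropyridazine to a diene.

What do you find on the reacting atoms? C4 carries the one substituent of the ring, a phenyl ring with a methoxy group para to C4. C2, joined to C4 by the carbon-carbon double bond of the ring, carries one hydrogen. C1, the other neighbour of C4, is a methylene group, and so is C9, the neighbour of C2. Each of these two methylene groups is bonded to a nitrogen: C1 to N3 and C9 to N8. N3 and N8 are joined by a double bond and carry no hydrogen. Count round the ring of `COc1ccc([C:4]2=[CH:2][CH2:9][N:8]=[N:3][CH2:1]2)cc1` and you get six atoms: C4, C2, C9, N8, N3, C1. Where does the aryl group stand relative to the nitrogens? C4 is bonded to neither of them: C1 lies between C4 and N3, and C2 and C9 lie between C4 and N8.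

Which bonds have to change? Two bonds break, C9-N8 and C1-N3, and these are the two links between the nitrogen pair and the carbons. The nitrogens then stand alone as `[N:8]#[N:3]`, and N3-N8 rises to a triple bond. Among the carbons, C2-C4 drops to a single bond, while C9-C2 and C4-C1 each rise to a double bond. What do you have in `[CH2:9]=[CH:2][C:4](=[CH2:1])c1ccc(OC)cc1`? The ring is gone, and an open chain of four carbons holds two double bonds joined through C2-C4. C1 and C9 are methylene ends with two hydrogens each, C2 bears one hydrogen, and C4 bears the aryl group.

In this class one molecule passes through the saddle point; level, geometries and harmonic frequencies: B3LYP-D3(BJ)/def2-SVP, gas phase; both barriers count from the reactant at its lowest located minimum. Zero-point energy is what a molecule's vibrations keep at absolute zero; a barrier takes in its change from starting point to saddle point. The barrier goes from 10.5 kcal/mol in electronic energy to 8.7 kcal/mol with zero-point energy: by -1.8 kcal/mol. In the 337 reactions counted for this class the median correction is -1.8 kcal/mol, four in five from -2.0 kcal/mol to -1.6 kcal/mol. What to try on a further reaction of the class: take off 1.8 kcal/mol, allow a margin of 0.2 kcal/mol; at least four cases in five stayed inside that. 10.5 kcal/mol less 1.8 kcal/mol leaves 8.7 kcal/mol; computed: 8.7 kcal/mol; the gap, 0.0 kcal/mol, lies inside the margin.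

How often such an estimate holds was counted on some computed cases of the class; for further cases it may hold less often.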